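`CC(=O)c1ccc([C:6]2=[C:9](C#N)[C@H:1]3O[C@@H:2]2[CH:7]=[CH:8]3)cc1>>CC(=O)c1ccc([C:6]#[C:9]C#N)cc1.o1[cH:1][cH:8][cH:7][cH:2]1`

`COc1ccccc1[C:6]1=[C:9](C#N)[C@H:1]2O[C@@H:2]1[CH:7]=[CH:8]2>>COc1ccccc1[C:6]#[C:9]C#N.o1[cH:1][cH:8][cH:7][cH:2]1`

The two reactions shown share their class: either one, taken from left to right as drawn, is a retro-Diels-Alder loss of an alkyne from a 7-oxanorbornadiene to a furan.

In the 4-acetylphenyl member and the 2-methoxyphenyl member alike, the left-hand side is one bicyclic molecule: an oxygen atom bridges C1 and C2, a double bond joins C7 and C8, and a second double bond joins C6 and C9. A cyano group stands on C9 in both. The right-hand side of each reaction holds two separate molecules. One is furan, identical in the two reactions, with C1, C8, C7, C2 and the bridging oxygen atom as its ring. The other is an alkyne whose triple bond joins C6 and C9. The bond changes are the same in both reactions. C1-C9 and C2-C6 break. C1-C8 and C7-C2 rise to double bonds, C8-C7 drops to a single bond, and C6-C9 rises to a triple bond. The one group that is changed stands on C6. In the 4-acetylphenyl member it is a phenyl ring with an acetyl group on the ring position opposite the carbon bonded to C6. In the 2-methoxyphenyl member it is a phenyl ring with a methoxy group on the ring carbon next to the carbon bonded to C6. On the left-hand side this group is therefore attached to an atom whose bonds change: C6 holds the double bond to C9 and the single bond to C2. On the right-hand side the group is attached to the same atom, which holds the triple bond to C9, and furan carries no part of it.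

Gas phase and electronic energy are common to the four reaction energies; two reaction energies within 1.0 kcal/mol of each other are too close to call; otherwise the more negative one is named as the lower; at neither level is a structure relaxed again: reactants and products stand as optimised at B3LYP-D3(BJ)/def2-SVP; both reaction energies are defined alike: the difference between the separate, relaxed molecules of the two sides, with the left-hand side subtracted.

At B3LYP-D3(BJ)/def2-SVP the 4-acetylphenyl member shows a reaction energy of 14.0 kcal/mol, the 2-methoxyphenyl member one of 13.8 kcal/mol: too close to call, the difference being 0.2 kcal/mol.

At B3LYP-D3(BJ)/def2-TZVP the reaction energy of the 4-acetylphenyl member is 10.3 kcal/mol and that of the 2-methoxyphenyl member 9.2 kcal/mol; the difference comes to 1.1 kcal/mol, and the lower value belongs to the 2-methoxyphenyl member.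

The 2-methoxyphenyl member's reaction energy less the 4-acetylphenyl member's equals the energy of an exchange on paper, in which the 2-methoxyphenyl member's reaction runs forwards and the 4-acetylphenyl member's backwards.

The 4-acetylphenyl member's reaction energy shifts by -3.7 kcal/mol between B3LYP-D3(BJ)/def2-SVP and B3LYP-D3(BJ)/def2-TZVP; the 2-methoxyphenyl member's shifts by -4.6 kcal/mol; with its sign, the difference is -0.2 kcal/mol before and -1.1 kcal/mol after the change, 0.9 kcal/mol apart.

Within the class (202 counted pairs from 157 reactions), by size, reaction energies shift by 4.6 kcal/mol in the median and differences change by 0.3 kcal/mol; eight in ten differences change by no more than 0.9 kcal/mol; a lower member can be named at B3LYP-D3(BJ)/def2-SVP in 108 pairs: at B3LYP-D3(BJ)/def2-TZVP the same member is lower in 97, the other in none, and the call is too close in 11; the pairs counted for the class include this pair.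

If a pair is a new one of this class, take the difference at B3LYP-D3(BJ)/def2-TZVP to be its value at B3LYP-D3(BJ)/def2-SVP: within 0.9 kcal/mol of that value eight times out of ten; of the 108 ranked pairs the ranking survives in 97; single reaction energies are shifted at least twice as much, 4.6 kcal/mol against 0.3 kcal/mol in the median; agreement between the two settings is counted; the accuracy of either level is a separate matter.

In this pair the difference changes by 0.9 kcal/mol, within the rule's 0.9 kcal/mol; and a ranking is possible at B3LYP-D3(BJ)/def2-TZVP (the 2-methoxyphenyl member lower) but not at B3LYP-D3(BJ)/def2-SVP.

How often such an estimate holds was counted on some computed cases of the class; for further cases it may hold less often.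

B3LYP-D3(BJ)/def2-TZVP puts the reaction energies too low: on the same geometries ωB97M-V/def2-TZVP gives +18.1 kcal/mol for the 4-acetylphenyl member and +18.0 kcal/mol for the 2-methoxyphenyl member. By those values the two reaction energies are too close to rank.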